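Looking at `C[NH:8][C:2](=O)[CH2:5]C` next to `C[CH3:5]` and `C[N:8]=[C:2]=O`, the forecaster thought of a hydrogen that would have to bridge two atoms sitting on either side of the carbonyl carbon. For my own bookkeeping, read off the drawn structures: H8 sits on N8 in the reactant and on C5 in the product. N8-H8 breaks, C5-H8 forms, C5-C2 breaks. C2-N8 is drawn single in the reactant and rises to a double bond in the product. The whole step is `C[NH:8][C:2](=O)[CH2:5]C>>C[CH3:5].C[N:8]=[C:2]=O`.

The forecaster reasoned that the geometry of such a transfer would be awkward for the hydrogen. It reasoned that the bond from nitrogen to hydrogen should be hard to give up, and that the alpha carbon should be a poor taker of the hydrogen. The two methyl groups were expected to do next to nothing for any partial charges that might develop. The carbonyl oxygen was expected to help only slightly by taking up electron density. From all this the forecaster concluded that the barrier should lie where alkane eliminations from carbonyl compounds would put it. On geometry, the forecaster pictured the hydrogen roughly in the middle of its transfer, and it expected the old bond to nitrogen to be stretched and the new bond to carbon to be somewhat the longer of the two. The forecaster judged that the transition state should be central.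

Bond orders (Wiberg, IAO basis) and IAO charges are ours, at B3LYP-D3(BJ)/def2-SVP on the geometries of the data set of Grambow, Pattanaik and Green, as is any energy named at that level. The saddle point and the energies at B97-D3/def2-mSVP are that set's own: enthalpies in the gas phase, each side as the set optimised it, the molecules of a side together as one complex. The set checked that the motion of the imaginary mode fits the bonds that change, and it reports no path followed down from the saddle point.

The reacting atoms form a ring of four atoms at the saddle point: N8, H8, C5 and C2. The hydrogen comes up as the opening question. For reference, the optimised structures have an N8-H8 distance of 1.01 Å in the reactant and a C5-H8 distance of 1.10 Å in the products' complex. On the nitrogen side the saddle point shows an N8-H8 distance of 1.34 Å at the transition state. About that length, the forecast of 1.30 Å for N8-H8 was 0.04 Å too short, which counts as a hit. On the carbon side the computed geometry has a C5-H8 distance of 1.37 Å. The forecast of 1.50 Å for C5-H8 was 0.13 Å too long, which counts as a hit.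

The carbon-carbon bond is next to note. The calculation finds a C5-C2 distance of 1.53 Å in the reactant and a C5-C2 distance of 2.01 Å at the transition state. In bond orders, the bond order of N8-H8 at the transition state, 0.37, and that of C5-C2, 0.41, are about the same. The other two worth writing down are C5-H8 with a bond order of 0.36 at the transition state and C2-N8 with a bond order of 1.52.

Charges, each atom in both pictures. The hydrogen appears as H8 with a charge of 0.25 e in the reactant and H8 with a charge of 0.30 e at the transition state. The carbon that receives it appears as C5 with a charge of -0.28 e in the reactant and C5 with a charge of -0.45 e at the transition state.

Now the energies. The two sides differ by a reaction energy that comes to 8.1 kcal/mol. For the way back there is a reverse barrier above the products' complex that comes to 64.7 kcal/mol. In the forward direction the data set has a barrier of 72.8 kcal/mol above the reactant. Set against this number, the blind forecast of 72.0 kcal/mol for the barrier was 0.8 kcal/mol too low, which counts as a hit.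

What remains is how far each bond has come. In shares of the change: C5-H8 has made 37% of its change in bond order at the transition state, N8-H8 has made 60% of its change in bond order, and C5-C2 has made 57% of its change in bond order. Over all of them, on average the three forming and breaking bonds stand at 51% of their change in bond order. As to where the saddle point sits, the blind forecast that the transition state would be central holds: the saddle point is central.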